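Consider first what sits on the atoms that will react. The molecule `C[C:6](C)=[N+:1]=[N-:9]` is drawn with a chain of three atoms: C6, N1 and N9. C6 carries two methyl groups and no hydrogen, and the terminal N9 carries no substituent at all. The alkene `CCC/[CH:7]=[CH:3]/C` is drawn trans. C3 bears a methyl group and one hydrogen, and C7 bears a propyl group and one hydrogen. No heteroatom and no second multiple bond stands on either alkene carbon, and the two carbons differ in the length of their alkyl chains alone.

The two ends of the chain can meet the two alkene carbons in two ways, and each way leads to a five-membered ring with a nitrogen-nitrogen double bond in it. Path 2 is drawn as `C[C:6](C)=[N+:1]=[N-:9].CCC/[CH:7]=[CH:3]/C>>CCC[C@@H:7]1[C:6](C)(C)[N:1]=[N:9][C@H:3]1C`: C6-C7 forms and N9-C3 forms, which gives `CCC[C@H]1[C@H](C)N=NC1(C)C`. Path 1 is drawn as `C[C:6](C)=[N+:1]=[N-:9].CCC/[CH:7]=[CH:3]/C>>CCC[C@H:7]1[N:9]=[N:1][C:6](C)(C)[C@@H:3]1C`: C6-C3 forms and N9-C7 forms, which gives `CCC[C@H:7]1[N:9]=[N:1][C:6](C)(C)[C@@H:3]1C`. The new ring therefore carries its propyl and methyl groups on opposite alkene carbons in the two products. On either path C6-N1 drops to a single bond, and the alkene bond between C3 and C7 drops to a single bond as well.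

From these structures alone, a choice between the two paths would have to rest on small differences. The forecaster reasoned that the two alkyl groups would donate electrons to nearly the same degree. The forecaster judged that C6 would be the end most sensitive to its partner because of its two methyl groups. The forecaster thought that a propyl chain would press on those methyl groups harder than a methyl group would. N9 was thought to accept the propyl-bearing carbon easily. The forecaster expected that path 1 would have the lower barrier for its pairing of C6 with C3 and N9 with C7.

Energies are given in electronic energy at ωB97M-V/def2-TZVP//B3LYP-D3(BJ)/def2-SVP in the gas phase and a barrier is counted from the separated molecules, unless something else is named. As to the two barriers, the blind forecast that path 1 would have the lower barrier does not hold: the barrier in electronic energy above the separated molecules at ωB97M-V/def2-TZVP//B3LYP-D3(BJ)/def2-SVP in the gas phase on path 2, 14.7 kcal/mol, and that on path 1, 14.9 kcal/mol, are about the same.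

The geometries of the two saddle points can now be taken in turn. The optimised structure on the first route shows 2.30 Å for C6-C7 and 2.25 Å for N9-C3 at the transition state of path 2. For the extent of change in each bond, the bond orders are of Wiberg's kind, in the IAO basis, at B3LYP-D3(BJ)/def2-SVP. On that measure, C6-C7 has made 34% of its change in bond order at the transition state of path 2, and N9-C3 has made 31% of its change in bond order. At the transition state of path 2, C6-C7 and N9-C3 are about equally far along.

The reversed orientation has its own saddle point, and the calculation places its atoms at 2.30 Å for C6-C3 and 2.25 Å for N9-C7 at the transition state of path 1. C6-C3 has made 34% of its change in bond order, and N9-C7 has made 31% of its change in bond order. At the transition state of path 1, C6-C3 and N9-C7 are about equally far along. As for the position along the reaction coordinate, the transition state is early in both paths.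

Setting the two saddle points against each other in energy, the barrier in electronic energy above the separated molecules at ωB97M-V/def2-TZVP//B3LYP-D3(BJ)/def2-SVP in the gas phase of path 1 and that of path 2 lie 0.2 kcal/mol apart, which counts as about the same. Path 2 and path 1 lie too close to name a winner. Each route ends in its own ring, and the reaction energy in electronic energy between the separate, relaxed molecules of the two sides at ωB97M-V/def2-TZVP//B3LYP-D3(BJ)/def2-SVP in the gas phase on path 2, -43.0 kcal/mol, and that on path 1, -43.3 kcal/mol, are about the same. For comparison, the barrier in electronic energy above the separated molecules at B3LYP-D3(BJ)/def2-SVP in the gas phase on path 2, 11.7 kcal/mol, and that on path 1, 11.8 kcal/mol, are about the same.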